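`C[C:7](O)([C-:1]=[NH2+:4])[CH2:3]C#N`

C7 carries a methyl group, a hydroxyl group and C3, a methylene that bears a cyano group; its fourth neighbour is C1, which is double-bonded to N4: `C[C:7](O)([C-:1]=[NH2+:4])[CH2:3]C#N>>C/[C:7](O)=[C:1](\[NH2:4])[CH2:3]C#N`. The class of this step gathers steps that start from one molecule, drawn from a public data set and recomputed alike, in each of which, as here, a carbon-carbon bond forms, a carbon-carbon bond breaks, a carbon-carbon single bond becomes a double bond and a carbon-nitrogen double bond becomes a single bond. The sorting looks at the changing bonds and at which of them share an atom, at nothing beyond in the molecule; the members hold up to 10 non-hydrogen atoms.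

The reactant is a neutral molecule with two formal charges on adjacent atoms: C1 bears the minus charge and has two neighbours, C7 and N4, while N4, with its two hydrogens, bears the plus charge. C7 is a saturated carbon with four non-hydrogen neighbours, and C3 has two, C7 and the cyano carbon. The methylene C3 is the group that moves: C3-C7 breaks and C3-C1 forms, so C3 passes from one carbon to the neighbouring one and takes its cyano group along. C1-N4 drops to a single bond and C7-C1 rises to a double bond. At the saddle point C1, C3 and C7 form a three-membered ring of reacting atoms, and N4 lies outside it. The product carries no formal charge: the new double bond joins C7, which now bears the methyl and hydroxyl groups, to C1, which now bears the amino group at N4 and the cyanomethyl group through C3.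

Geometries from B3LYP-D3(BJ)/def2-SVP; on them electronic energies in the gas phase, barriers from the minimum at the reactant end of the path. Between M06-2X/def2-TZVP and ωB97M-V/def2-TZVP this step's barrier moves by +0.9 kcal/mol: from 36.1 kcal/mol to 37.0 kcal/mol. Its class, 137 steps computed alike, has a median of +2.1 kcal/mol for that change, with eight of ten from +1.2 kcal/mol to +2.8 kcal/mol: this step lies under the lower end of that span. For a next step computed alike expect the barrier at ωB97M-V/def2-TZVP within 0.9 kcal/mol of its barrier at M06-2X/def2-TZVP plus the class's median: it held in eight of ten or more of these steps. Taken as it is, this step's barrier at M06-2X/def2-TZVP misses the one at ωB97M-V/def2-TZVP by 0.9 kcal/mol; with the median added the sum reads 38.2 kcal/mol and misses by 1.2 kcal/mol: outside the allowance; for this one step adding the median widens the miss. This step is one of the 137 steps counted.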